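`[O:1]=[CH2:9].O=[c:2]1nc[c:7]1=O`

Let us begin with the bonds. C7-O1 forms, C9-C2 forms, and C7-C2 breaks. That is the whole ledger of bonds made and lost, so let us see where these atoms sit in the drawings.

Here is the small partner, `[O:1]=[CH2:9]`, with O1 joined to C9 by a double bond. Here is the other partner, `O=[c:2]1nc[c:7]1=O`, a ring of four atoms in which C2 and C7 are neighbours and each carries an exocyclic oxygen. The product is `O=[C:2]1N=C[C:7](=O)[O:1][CH2:9]1`, a ring of six atoms. Reading around it, we find C2, then nitrogen, then a carbon, then C7, then O1, then C9, and back to C2. So the O1 and C9 pair has slipped in between C7 and C2, exactly where the old ring bond was. C9-O1 drops to a single bond as drawn in the product.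

At the saddle point the reacting atoms, O1, C9, C2 and C7, form a ring of four atoms. The geometries we are talking about, the saddle point and the minima on both sides, were optimised at B3LYP-D3(BJ)/def2-SVP; the remaining levels are single points on those same structures.

Now the questions we want on the board. How high is the climb to this saddle point at the level that produced the geometries? What do the remaining levels say when they are given the same structures? And how much does the number move from one level to the next?

A word on bookkeeping before any energy: what follows is electronic energy at B3LYP-D3(BJ)/def2-SVP in the gas phase wherever nothing else is named, with each barrier counted from the separated molecules.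

For the barriers themselves, the calculation finds that on the geometries optimised at B3LYP-D3(BJ)/def2-SVP, the saddle point's and those of the minima on both sides, the barrier in electronic energy above the separated molecules in the gas phase comes to 31.3 kcal/mol at B3LYP-D3(BJ)/def2-SVP, 36.2 kcal/mol at B3LYP/def2-SVP, 38.8 kcal/mol at M06-2X/def2-TZVP and 38.6 kcal/mol at ωB97M-V/def2-TZVP.

Next we take the dispersion term by itself: at B3LYP-D3(BJ)/def2-SVP, in electronic energy, the D3(BJ) dispersion term lowers the barrier, counted from the separated molecules, by 4.9 kcal/mol.

Then the shifts against the geometry's own level, in the same order of levels. We note that going from B3LYP-D3(BJ)/def2-SVP to M06-2X/def2-TZVP//B3LYP-D3(BJ)/def2-SVP, in electronic energy in the gas phase, raises the barrier, counted from the separated molecules, by 7.6 kcal/mol.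

And for the remaining level, going from B3LYP-D3(BJ)/def2-SVP to ωB97M-V/def2-TZVP//B3LYP-D3(BJ)/def2-SVP, in electronic energy in the gas phase, raises the barrier, counted from the separated molecules, by 7.3 kcal/mol.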